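Note to self, the step as drawn: `C[C@@]1([OH:3])[C@H](O)[C@@H](CO)O[C@H]1c1c[nH]c(=O)[nH]c1=O.CC(C)[C:7](=O)[n+:5]1ccc(N2CCCC2)cc1.CC(=O)[O-:4]>>CC(C)[C:7](=O)[O:3][C@]1(C)[C@H](O)[C@@H](CO)O[C@H]1c1c[nH]c(=O)[nH]c1=O.CC(=O)[OH:4].c1c[n:5]ccc1N1CCCC1`. The forecaster thought that the hydroxyl oxygen O3 would attack the activated carbonyl carbon C7 while acetate took H3 as a general base. The step is an acyl transfer from an acyl pyridinium ion to an alcohol, with a carboxylate taking the proton. The forecaster saw the structures, the changing bonds, the method and the questions, and no number.

Reading the drawing: O3 sits on a carbon of a five-membered ring with one ring oxygen, and that carbon also carries a methyl group. C7 is the carbonyl carbon of the isobutyryl group, joined to the ring nitrogen N5, which bears the positive charge. The negative charge sits on acetate. In the products O3 is bonded to C7 in an ester group, the former H3 sits on O4 in acetic acid, and N5 is a neutral pyridine nitrogen.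

Now the barrier forecast. The forecaster reasoned that the reactants in the gas phase would lie tightly bound, with acetate against the cation. It reasoned that the cost would come from pulling acetate's charge into the alkoxide and the tetrahedral carbon taking shape. It expected the tertiary O3 and the branched group on the carbonyl to raise the barrier above that of a simple secondary alcohol. The forecaster thought that the strong electrophile and the strongly basic acetate would help.

The transition state came next. The forecaster expected the proton to be largely on acetate, with H3 shared with O3. It reasoned that a naked carboxylate in the gas phase would pull hard and that O3 would become a good nucleophile only once deprotonated. The forecaster reasoned that the O3-C7 bond would be advanced but incomplete because the hindered oxygen could not approach fully until C7 had pyramidalised.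

Now the numbers. Coordinates and energies are those of a neural network potential, OrbMol v2. The potential approximates ωB97M-V/def2-TZVPD. Each electronic energy holds a correction from a small network taught on like steps at the potential's target DFT level. The zero is the minimum on the reactant side, with gas-phase electronic energy; at the start of the path the molecules lie together as one complex. For the height of this step, the calculation puts a barrier that comes to 12.1 kcal/mol, and the blind forecast of 15.0 kcal/mol for the barrier ended up 2.9 kcal/mol too high. Next comes a reaction energy of -13.9 kcal/mol from one end of the path to the other, the products lying together as one complex. Only one starting arrangement and conformer of the partners was followed.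

Geometry, with the pictures side by side. The reactant has a C7-N5 distance of 1.45 Å at the start of the path and an O3-H3 distance of 0.99 Å at the start of the path. The saddle point has C7-N5 measuring 1.53 Å at the transition state and an O3-H3 distance of 1.26 Å in the transition structure. Wiberg bond orders were taken from GFN2-xTB. The optimised saddle point gives a C7-N5 bond order of 0.83 at the transition state and an O3-H3 bond order of 0.34.

On the attacking oxygen, the computed structure shows an O3-C7 bond order of 0.39. The product has O3-C7 measuring 1.35 Å at the path's end. The transition state has an O3-C7 distance of 1.89 Å in the transition state, and the guess of 1.75 Å for O3-C7 was 0.14 Å too short.

Last, the acetate oxygen O4. Its contact with the proton comes with an H3-O4 bond order of 0.48. The product has H3-O4 of length 0.98 Å in the path's last minimum. The transition state has H3-O4 at 1.17 Å at the saddle, and the guess of 1.12 Å for H3-O4 came out 0.05 Å too short. Electronic energies hold no zero-point energy, while a hydrogen moves in this step. A hydrogen bond that is not drawn joins a hydroxyl hydrogen that stays on its atom to an oxygen (two bonds from O4) at all three points. The drawing leaves out a hydrogen bond from the former H3 to a hydroxyl oxygen (three bonds from O3), present at the end. The path ends with the pyridine off the carbon, and a shallow adduct in between cannot be ruled out at the reference level.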